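Bonds to make in `COC(=O)[C:8]#[N+:7][N-:5]C.CCC[C:1]#[C:4]C>>CCC[c:1]1[c:8](C(=O)OC)[n:7][n:5](C)[c:4]1C`: C8-C1 and N5-C4, with no bond drawn as breaking. As drawn, from left to right, this step is a 1,3-dipolar cycloaddition of a nitrile imine to an alkyne. Notes on the nitrile imine, `C[N-:5][N+:7]#[C:8]C(=O)OC`: it is a three-atom chain of C8, N7 and N5, with C8-N7 drawn as a triple bond, a formal plus on N7 and a formal minus on N5. C8 carries the methyl ester group and N5 carries a methyl group. The alkyne `C[C:4]#[C:1]CCC` is an internal, unsymmetrical one: C1-C4 is the triple bond, C1 bears the propyl chain and C4 bears a methyl group. Mind the pairing when reading the labels: the ester-bearing C8 joins the propyl-bearing C1, and the methyl-bearing N5 joins the methyl-bearing C4. One new bond is carbon-carbon, the other nitrogen-carbon. New in `CCC[c:1]1[c:8](C(=O)OC)[n:7][n:5](C)[c:4]1C` is a five-membered ring of C1, C8, N7, N5 and C4, uncharged as drawn, in which C8-N7 and C1-C4 are ring bonds with no triple bond left. N7 now sits between C8 and N5 as the one ring atom with no substituent. Geometries from B3LYP-D3(BJ)/def2-SVP; on them electronic energies in the gas phase, barriers from the separated molecules. -7.9 kcal/mol: by so much this step's barrier moves from B3LYP/def2-SVP, 13.7 kcal/mol, to B3LYP-D3(BJ)/def2-SVP, 5.8 kcal/mol. The 112 steps of its class computed alike show -6.0 kcal/mol in the median for that change, eight of ten between -7.6 kcal/mol and -4.8 kcal/mol: this step lies under the lower end of that span. With the median of the class added, the barrier at B3LYP/def2-SVP met the one at B3LYP-D3(BJ)/def2-SVP within 1.6 kcal/mol in eight of ten or more of the counted steps; the same sum and allowance serve for a next step computed alike. Two distances for this step: 7.9 kcal/mol between its barriers at B3LYP/def2-SVP and at B3LYP-D3(BJ)/def2-SVP as they stand, 1.9 kcal/mol once the median is added (7.7 kcal/mol): the latter is outside the allowance. This step does not belong to the 112 steps counted.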